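Start with what sits on the reacting atoms, as drawn: `[BH3-:9][NH3+:4].COC(C/[CH:7]=[N:3]/C)OC>>[BH2:9][NH2:4].COC(C[CH2:7][NH:3]C)OC`. The step drawn here, read from left to right, is a transfer of two hydrogens from an amine borane to an imine. What do you have on the left? The amine borane `[BH3-:9][NH3+:4]` has B9 bonded to N4; B9 carries three hydrogens, H9 among them, and a formal negative charge, while N4 carries three hydrogens, H4 among them, and a formal positive charge. Its partner is the imine `C/[N:3]=[CH:7]/CC(OC)OC`. There, N3 bears a methyl group, and C7 bears one hydrogen and a methylene group, and that methylene leads on to a carbon with two methoxy groups. And on the right? You find `[BH2:9][NH2:4]`, in which B9 and N4 each have two hydrogens and neither atom has a formal charge, and the amine `C[NH:3][CH2:7]CC(OC)OC`, in which N3 holds a methyl group and the former H4, while C7 now has two hydrogens. Which bonds are new? H4-N3 forms, and H9-C7 forms. Which are gone? H4-N4 breaks, and B9-H9 breaks. C7-N3 drops to a single bond. The two levels differ in how the energy is computed, not in the structures: the geometries are those of B3LYP-D3(BJ)/def2-SVP; the energies are electronic, in the gas phase; by reaction energy is meant the difference between the separate, relaxed molecules of the two sides. The reaction energy of this step is -29.8 kcal/mol at B3LYP-D3(BJ)/def2-SVP, -28.2 kcal/mol at B3LYP-D3(BJ)/def2-TZVP: a shift of +1.6 kcal/mol. Over 127 counted steps of this class, the same change of level shifts the reaction energy by +1.1 kcal/mol in the median, by +0.5 kcal/mol to +1.8 kcal/mol in eight of ten; this step, one of those counted, lies inside that span. As to a further step of the class, its reaction energy at B3LYP-D3(BJ)/def2-SVP plus 1.1 kcal/mol stands for the one at B3LYP-D3(BJ)/def2-TZVP, usually to within 0.7 kcal/mol (how far that span reaches from its median); that margin is on the change of level alone. Applied to this step, the rule turns -29.8 kcal/mol into -28.7 kcal/mol (plus 1.1 kcal/mol), where B3LYP-D3(BJ)/def2-TZVP gives -28.2 kcal/mol, a gap of 0.5 kcal/mol, inside the margin.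

How often such an estimate holds was counted on some computed cases of the class; for further cases it may hold less often.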